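`CO[C@@H:3]1[CH:8]=[C:2](C(C)C)[C:7]1=O>>CO/[CH:3]=[CH:8]\[C:2](C(C)C)=[C:7]=O`

`COC(=O)O[C:2]1=[CH:8][C@@H:3](OC)[C:7]1=O>>COC(=O)O[C:2](/[CH:8]=[CH:3]\OC)=[C:7]=O`

The pair shown is made of two reactions of a single class: from left to right as drawn, an electrocyclic ring opening of a cyclobutenone to a vinylketene each time.

One group separates the two reactions: C2 carries an isopropyl group in the isopropyl member and a methoxycarbonyloxy group in the methoxycarbonyloxy member. The left-hand side of each reaction is a cyclobutenone, a four-membered carbon ring with a ketone in it. In that ring, C7 is the carbonyl carbon, C2 and C8 are the two alkene carbons, and C3 is a stereocentre bearing a methoxy group and one hydrogen. The right-hand side of each reaction is an open chain, a vinylketene, with the methoxy group at one end and the oxygen of C7 at the other. The bond changes are the same in both members. The C7-C3 bond breaks, and the ring is gone. C8-C3 rises to a double bond and C7-C2 rises to a double bond, while C2-C8 drops to a single bond. C3 is a stereocentre no longer. The changed group sits on C2 on both sides of each reaction, directly on an atom whose bonds change. The isopropyl group is attached there through a carbon atom, and the methoxycarbonyloxy group through an oxygen atom.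

Reactants and products keep the structures optimised at B3LYP-D3(BJ)/def2-SVP, at whichever level their energy is computed; for both members the reaction energy is taken between the reactant and the product, each at its lowest located minimum, right-hand side less left-hand side; neither the kind of energy nor the medium changes: each number is an electronic reaction energy in the gas phase; lower means further towards the negative; at 1.0 kcal/mol or less apart, two reaction energies are too close to call.

For the reaction energy at M06-2X/def2-TZVP the calculation returns -3.4 kcal/mol for the isopropyl member and 4.6 kcal/mol for the methoxycarbonyloxy member; the two differ by 8.0 kcal/mol, with the isopropyl member the lower.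

At ωB97M-V/def2-TZVP the reaction energy of the isopropyl member is -0.8 kcal/mol and that of the methoxycarbonyloxy member 6.0 kcal/mol: a difference of 6.8 kcal/mol, and the isopropyl member lies lower.

On paper, the methoxycarbonyloxy member's reaction forwards and the isopropyl member's backwards add up to an exchange, whose energy is the methoxycarbonyloxy member's reaction energy less the isopropyl member's.

The shifts from M06-2X/def2-TZVP to ωB97M-V/def2-TZVP are +2.6 kcal/mol (the isopropyl member) and +1.4 kcal/mol (the methoxycarbonyloxy member); the difference between the two changes by 1.2 kcal/mol, from +8.0 kcal/mol to +6.8 kcal/mol.

For 350 pairs from 307 reactions of the class, the median shift of a reaction energy is 2.4 kcal/mol in size, the median change of a difference 0.3 kcal/mol; eight in ten differences change by 0.6 kcal/mol or less; a lower member can be named at M06-2X/def2-TZVP in 247 pairs: at ωB97M-V/def2-TZVP the same member is lower in 229, the other in none, and the call is too close in 18; this pair was itself counted.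

For a pair of the class that was not counted, take the difference as it stands at M06-2X/def2-TZVP and use that value at ωB97M-V/def2-TZVP: eight pairs out of ten stay within 0.6 kcal/mol; of the 247 ranked pairs the ranking survives in 229; one reaction energy alone shifts by 2.4 kcal/mol in the median, at least double the 0.3 kcal/mol of a difference; the accuracy of either level is not what these counts test.

In this pair the difference changes by 1.2 kcal/mol, outside the rule's 0.6 kcal/mol; the isopropyl member stays the lower member, at M06-2X/def2-TZVP and at ωB97M-V/def2-TZVP.

How often such an estimate holds was counted on some computed cases of the class; for further cases it may hold less often.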